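Step notes. The azide `CC[N:1]=[N+:4]=[N-:7]` carries an ethyl group on N1, N4 in the middle bears the formal plus charge, and the terminal N7 has no substituent and bears the formal minus charge. The alkyne `C[C:3]#[C:6]C(F)F` has a methyl group on C3 and a difluoromethyl group on C6. The whole step, labelled: `CC[N:1]=[N+:4]=[N-:7].C[C:3]#[C:6]C(F)F>>CC[n:1]1[n:4][n:7][c:6](C(F)F)[c:3]1C`. The step drawn here, read from left to right, is a 1,3-dipolar cycloaddition of an azide to an alkyne. Two bonds form between the two molecules: N1-C3 joins the ethyl-bearing nitrogen to the methyl-bearing alkyne carbon, and N7-C6 joins the terminal nitrogen to the carbon with the difluoromethyl group. The product `CC[n:1]1[n:4][n:7][c:6](C(F)F)[c:3]1C` is a triazole, its new ring made of five atoms, and it is drawn with no formal charges on N4 or N7. N1-N4 and N4-N7, both drawn double in the azide, are ring bonds in the product, and so is C3-C6, drawn triple in the alkyne. The geometries come from B3LYP-D3(BJ)/def2-SVP; the barriers, electronic energies in the gas phase, count from the complex of the two partners. -1.2 kcal/mol: by so much this step's barrier moves from B3LYP/def2-SVP, 22.0 kcal/mol, to B3LYP-D3(BJ)/def2-SVP, 20.8 kcal/mol. That move has a median of -1.1 kcal/mol in its class (34 steps computed alike) and runs from -2.0 kcal/mol to -0.1 kcal/mol in eight of ten: this step lies inside that span. What to allow for on a next step of this class computed alike: 1.0 kcal/mol around the barrier at B3LYP/def2-SVP with the class's median added, as in eight of ten or more of these steps. With nothing added this step's barrier at B3LYP/def2-SVP lies 1.2 kcal/mol from the one at B3LYP-D3(BJ)/def2-SVP; the class's median brings it to 20.9 kcal/mol, which is 0.1 kcal/mol off: within the allowance. None of the 34 steps counted is this step.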